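What barrier, what lengths of the two breaking bonds and what kind of transition state belong to the step `O=[C:7]1[C@H:4]2[CH:8]=[C:9](F)[C@@H:6]([O:3]1)[C:2](c1cccs1)=[CH:11]2>>O=[C:7]=[O:3].F[c:9]1[cH:8][cH:4][cH:11][c:2](-c2cccs2)[cH:6]1`?

On seeing these structures, the forecaster thought that the bridge of C7 and O3 would leave as carbon dioxide and that the two bridgeheads would become part of a new benzene ring. The step drawn here, read from left to right, is a retro-Diels-Alder loss of carbon dioxide from the bicyclic adduct of a 2-pyrone and an alkyne. As drawn, C7 carries the carbonyl oxygen and is joined to O3 and to the bridgehead C4, while O3 is joined to the other bridgehead, C6. C4 is also bonded to C8 and C11, and C6 is also bonded to C9 and C2. The drawing has double bonds at C8-C9 and C11-C2, with fluorine on C9 and the thienyl group on C2. The carbon ring of the reactant is six-membered. The bonds drawn as breaking are C4-C7 and C6-O3.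

The forecaster reasoned that C4-C7 would be the stronger and less polar of these two bonds, and that C6-O3 would be the weaker and polar one. It expected C4-C7 to be the longer of the pair at the saddle point, since that bond should start longer and have the flatter potential. For the barrier, the forecaster reasoned that bridged rings of this kind would lose carbon dioxide on moderate heating, which should point to a barrier of matching height. It expected the thienyl group and the fluorine to trim that barrier slightly. The forecaster concluded that the transition state would be central, with both bonds roughly half broken and the new ring not yet planar.

Now the calculation, taking the lengths in turn. The computed path starts with C4-C7 at 1.55 Å at the reactant end of the path and reaches C4-C7 at 1.75 Å at the transition state. The forecast of 2.25 Å for C4-C7 came out 0.50 Å too long. For the oxygen end of the bridge, the optimised structures have C6-O3 at 1.45 Å at the reactant end of the path and then C6-O3 at 1.91 Å at the transition state. The forecast of 2.05 Å for C6-O3 came out 0.14 Å too long, which counts as a hit. The forecast that C4-C7 would be the longer of the pair at the saddle point does not hold: it is the shorter.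

Next comes the height of the climb. Barriers are counted from the minimum at the reactant end of the path; unless something else is named they are given in electronic energy, in the gas phase, at ωB97M-V/def2-TZVP//B3LYP-D3(BJ)/def2-SVP. The barrier in electronic energy above the minimum at the reactant end of the path in the gas phase, always with the saddle point and the minima on both sides as optimised at B3LYP-D3(BJ)/def2-SVP, comes to 16.9 kcal/mol at B3LYP-D3(BJ)/def2-SVP, 16.0 kcal/mol at B3LYP-D3(BJ)/6-31G(d), 20.6 kcal/mol at PBE0-D3(BJ)/def2-SVP, 22.2 kcal/mol at ωB97X-D/def2-SVP and 21.3 kcal/mol at ωB97M-V/def2-TZVP. The blind forecast of 27.0 kcal/mol for the barrier in electronic energy above the minimum at the reactant end of the path at ωB97M-V/def2-TZVP//B3LYP-D3(BJ)/def2-SVP in the gas phase came out 5.7 kcal/mol too high. As for the medium, going from the gas phase to a conductor-like polarizable continuum model of acetonitrile at B3LYP-D3(BJ)/def2-SVP, in electronic energy, lowers the barrier, counted from the reactant at its lowest located minimum, by 1.1 kcal/mol. Going from the gas phase to a conductor-like polarizable continuum model of toluene at B3LYP-D3(BJ)/def2-SVP, in electronic energy, moves the barrier, counted from the reactant at its lowest located minimum, by 0.6 kcal/mol, which counts as about the same. The whole step comes with a reaction energy in electronic energy between the minima at the two ends of the path at ωB97M-V/def2-TZVP//B3LYP-D3(BJ)/def2-SVP in the gas phase that comes to -50.2 kcal/mol.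

What remains is the look of the saddle point. By bond order is meant the Wiberg bond order in the IAO basis, by charge the IAO charge, at B3LYP-D3(BJ)/def2-SVP. The optimised saddle point has C4-C7 with a bond order of 0.64 at the transition state, C6-O3 with a bond order of 0.47 and O3-C7 with a bond order of 1.39. The ring bonds drawn double in the reactant have C8-C9 with a bond order of 1.65 and C11-C2 with a bond order of 1.60. At the bridgehead C4, the ring bonds have C4-C8 with a bond order of 1.09 and C4-C11 with a bond order of 1.11. At the bridgehead C6, they have C9-C6 with a bond order of 1.14 and C6-C2 with a bond order of 1.13. Along the path the bonds change in one stage. C4-C7 has covered 29% of the way to its product bond order at the transition state, and C6-O3 has covered 49% of the way to its product bond order. The two breaking bonds have made 39% of their change in bond order on average, with a synchronicity of 0.75 at the transition state. The blind forecast that the transition state would be central does not hold: the saddle point is early.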